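Let us begin with what stands on the board: `C=C/[CH:4]=[N+:5](\C)[CH2-:1].C[C:6]#[C:8]C(F)F>>C=C[C@H:4]1[N:5](C)[CH2:1][C:6](C)=[C:8]1C(F)F`. On the left we have a chain of three atoms. C4 carries a vinyl group and one hydrogen, N5 carries a methyl group and the formal positive charge, and C1 is a methylene end with the formal negative charge. In the other partner, C8-C6 is a triple bond, with a methyl group on C6 and a difluoromethyl group on C8. Now we read across the arrow. Two bonds form, C4-C8 and C1-C6, and a ring of five atoms closes through C4, N5, C1, C6 and C8. C4-N5 drops to a single bond, and C8-C6 stands as a double bond in the new ring.

The step drawn here, read from left to right, is a 1,3-dipolar cycloaddition of an azomethine ylide to an alkyne.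

How high is the climb to the saddle point? And when we say "the barrier", which number do we mean? Does the number move when we go from one kind of energy to the next, from one method to another, or from one medium to another? We need a convention to start from.

Unless the sentence names something else, read every energy as electronic energy at ωB97M-V/def2-TZVP on geometries from B3LYP-D3(BJ)/def2-SVP in the gas phase and every barrier as measured from the complex of the two partners.

On that footing, the calculation finds a barrier that comes to 5.3 kcal/mol in electronic energy above the complex of the two partners at ωB97M-V/def2-TZVP//B3LYP-D3(BJ)/def2-SVP in the gas phase.

Now we walk through the kinds of energy, one term at a time. Zero-point energy is the vibrational energy that a molecule keeps even at absolute zero. With this term included, we arrive at a barrier that comes to 6.0 kcal/mol in electronic energy with zero-point energy above the complex of the two partners at ωB97M-V/def2-TZVP//B3LYP-D3(BJ)/def2-SVP in the gas phase. Enthalpy comes next, with a barrier that comes to 4.9 kcal/mol in enthalpy above the complex of the two partners at ωB97M-V/def2-TZVP//B3LYP-D3(BJ)/def2-SVP in the gas phase. Free energy opens with a barrier that comes to 8.3 kcal/mol in free energy (harmonic, 1 atm) above the complex of the two partners at ωB97M-V/def2-TZVP//B3LYP-D3(BJ)/def2-SVP in the gas phase. We now swap the treatment of the low modes and write down a barrier that comes to 7.3 kcal/mol in free energy (low modes after Grimme, 1 atm) above the complex of the two partners at ωB97M-V/def2-TZVP//B3LYP-D3(BJ)/def2-SVP in the gas phase. The standard state is the last switch. Here the harmonic treatment offers a barrier that comes to 8.3 kcal/mol in free energy (harmonic, 1 M) above the complex of the two partners at ωB97M-V/def2-TZVP//B3LYP-D3(BJ)/def2-SVP in the gas phase. The other treatment of the low modes offers a barrier that comes to 7.3 kcal/mol in free energy (low modes after Grimme, 1 M) above the complex of the two partners at ωB97M-V/def2-TZVP//B3LYP-D3(BJ)/def2-SVP in the gas phase.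

Next we keep the structures and vary the method. On the geometries optimised at B3LYP-D3(BJ)/def2-SVP, the saddle point's and those of the minima on both sides, the barrier in electronic energy above the complex of the two partners in the gas phase comes to 5.3 kcal/mol at B3LYP-D3(BJ)/def2-SVP, 3.8 kcal/mol at PBE0-D3(BJ)/def2-SVP, 4.4 kcal/mol at PBE0-D3(BJ)/def2-TZVP and 5.3 kcal/mol at ωB97M-V/def2-TZVP. Set against the method that produced the geometries, in electronic energy in the gas phase, the change from B3LYP-D3(BJ)/def2-SVP to PBE0-D3(BJ)/def2-SVP//B3LYP-D3(BJ)/def2-SVP lowers the barrier, counted from the complex of the two partners, by 1.5 kcal/mol. Then, with the triple-zeta basis on the board, in electronic energy in the gas phase, the change from B3LYP-D3(BJ)/def2-SVP to PBE0-D3(BJ)/def2-TZVP//B3LYP-D3(BJ)/def2-SVP moves the barrier, counted from the complex of the two partners, by 0.9 kcal/mol: the two values count as about the same.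

What happens to the barrier when a continuum surrounds the molecules? We take the polar solvent on the board to begin with. At B3LYP-D3(BJ)/def2-SVP, in electronic energy, a conductor-like polarizable continuum model of acetonitrile in place of the gas phase moves the barrier, counted from the complex of the two partners, by 0.2 kcal/mol: the two values count as about the same. At B3LYP-D3(BJ)/def2-SVP, in electronic energy, the SMD (solvation model based on density) continuum model of acetonitrile in place of the gas phase moves the barrier, counted from the complex of the two partners, by 0.0 kcal/mol: the two values count as about the same. Then we turn to the other solvent. At B3LYP-D3(BJ)/def2-SVP, in electronic energy, a conductor-like polarizable continuum model of toluene in place of the gas phase moves the barrier, counted from the complex of the two partners, by 0.1 kcal/mol: the two values count as about the same. At B3LYP-D3(BJ)/def2-SVP, in electronic energy, the SMD (solvation model based on density) continuum model of toluene in place of the gas phase moves the barrier, counted from the complex of the two partners, by 0.1 kcal/mol: the two values count as about the same.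

Where does the step lead once the ring has closed?

The step has a -68.3 kcal/mol reaction energy in electronic energy between the minima at the two ends of the path at B3LYP-D3(BJ)/def2-SVP in the gas phase.

The ring closure has a -75.9 kcal/mol reaction energy in electronic energy between the minima at the two ends of the path at ωB97M-V/def2-TZVP//B3LYP-D3(BJ)/def2-SVP in the gas phase.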